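Reading `COC(=O)[C@@:1]12C[C@@H](c3ncco3)[C@@H:8]([CH:6]=[CH:5]1)[O:4][C:3]2=O>>COC(=O)[C:1]1=[CH:5][CH:6]=[CH:8][C@H](c2ncco2)C1.O=[C:3]=[O:4]` from the left: C1 carries the methyl ester group, and C8 carries O4 and stands next to the ring carbon holding the oxazole.

As drawn, from left to right, this step is a retro-Diels-Alder loss of carbon dioxide from the bicyclic adduct of a 2-pyrone and an alkene.

The left side is one molecule, a bicycle: two bridgehead carbons joined by three bridges of two atoms each, with every pair of bridges closing a six-membered ring. C1 and C8 are those bridgeheads. One bridge is the double bond C5-C6, with C5 on C1 and C6 on C8. Another is the lactone link, with C3 on C1 and O4 on C8, and C3 also holds a carbonyl oxygen. The third is a methylene on C1 and the oxazole-bearing carbon on C8. That oxazole is joined through the carbon between its nitrogen and its oxygen. C5, C6 and C8 each have one hydrogen.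

The right side has two molecules. One is `COC(=O)C1=CC=C[C@H](c2ncco2)C1`, a single six-membered ring with two double bonds, carrying the ester group and the oxazole. The other is `O=[C:3]=[O:4]`, made of C3, O4 and the carbonyl oxygen.

Note to self: the product side has no bond between atoms that were unbonded on the left. Two bonds break, C1-C3 and C8-O4. C1-C5 rises to a double bond, and so does C6-C8. O4-C3 rises to a double bond as well. C5-C6 drops to a single bond.

The comparison is of electronic energies in the gas phase; each reaction energy is taken between the separate, relaxed molecules of the two sides; only the level of the energy changes: the geometries are those of B3LYP-D3(BJ)/def2-SVP.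

At B3LYP/def2-SVP this step's reaction energy is -14.6 kcal/mol; at B3LYP-D3(BJ)/def2-SVP it is -7.2 kcal/mol: a shift of +7.4 kcal/mol.

Over 384 counted steps of this class, the median shift is +6.2 kcal/mol, with eight of ten between +5.5 kcal/mol and +7.2 kcal/mol; this step, one of those counted, lies over that span.

As to a further step of the class, add 6.2 kcal/mol to the value at B3LYP/def2-SVP, and the result estimates its reaction energy at B3LYP-D3(BJ)/def2-SVP, usually to within 1.0 kcal/mol, that span's farthest reach from its median; such a margin covers the move from one level to the other and says nothing of the error left at the second.

This step by the rule: -14.6 kcal/mol plus 6.2 kcal/mol comes to -8.4 kcal/mol; the calculation at B3LYP-D3(BJ)/def2-SVP has -7.2 kcal/mol; the difference, 1.2 kcal/mol, is outside the margin.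

How often such an estimate holds was counted on some computed cases of the class; for further cases it may hold less often.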